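In `[CH:5]#[N+:8][NH-:6].O=[N+]([O-])c1ccc(C[C:2]#[CH:4])cc1>>O=[N+]([O-])c1ccc(C[c:2]2[nH:6][n:8][cH:5][cH:4]2)cc1`, the bonds that have to be made are C5-C4 and N6-C2, and the drawing has no bond that breaks outright. The step drawn here, read from left to right, is a 1,3-dipolar cycloaddition of a nitrile imine to an alkyne.

What are the two molecules on the left? The nitrile imine `[CH:5]#[N+:8][NH-:6]` is a chain of three heavy atoms: C5 carries one hydrogen and a triple bond to N8, N8 is drawn with a positive formal charge, and N6, at the far end, carries one hydrogen and a negative formal charge. The alkyne `[CH:4]#[C:2]Cc1ccc([N+](=O)[O-])cc1` has its triple bond between C2 and C4. C4 carries a hydrogen, and C2 carries a methylene group that leads to a benzene ring with a nitro group in the para position.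

What stands on the right? One molecule, the pyrazole `O=[N+]([O-])c1ccc(C[c:2]2[cH:4][cH:5][n:8][nH:6]2)cc1`, with a ring of five atoms: C2, N6, N8, C5 and C4.

Which end of the chain meets which end of the alkyne? N6 takes the new bond to C2, the carbon with the para-nitrobenzyl group, and C5 takes the new bond to C4, the carbon with the hydrogen.

What becomes of the two triple bonds? C5-N8 drops to a double bond, and C4-C2 drops to a double bond, each of them inside the ring. The formal charges on N8 and N6 are gone on the product side.

Both reaction energies are differences between the separate, relaxed molecules of the two sides, product side less reactant side; everything here is at B3LYP-D3(BJ)/def2-SVP in the gas phase, the geometries and harmonic frequencies too; throughout this class two molecules become one; free energies are for ideal gases at 298.15 K, each species at 1 atm. A correction of +19.2 kcal/mol leads from this step's reaction energy of -110.8 kcal/mol in electronic energy to -91.6 kcal/mol in free energy. The entropy term alone comes to +13.7 kcal/mol: the product is one molecule where two moved and turned freely, and that motion is now vibration; the remaining +5.5 kcal/mol of the correction comes from zero-point energy and thermal enthalpy.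

Across all classes, over 22,021 computed steps in which two molecules become one (none larger than 28 non-hydrogen atoms), the median of the corrections is +18.1 kcal/mol and four in five fall between +16.1 kcal/mol and +19.7 kcal/mol; so a step of no known class is estimated by its electronic reaction energy plus 18.1 kcal/mol, with 2.0 kcal/mol as the margin. That margin comes from the classes counted, most of them cycloadditions, and does not hold for every class: many steps that join two molecules add only about 15 kcal/mol. In this class by itself 384 steps are counted: a median correction of +20.0 kcal/mol, with four in five from +18.5 kcal/mol to +21.5 kcal/mol; this step's own correction lies inside that range. For a further step of the class: add 20.0 kcal/mol to its electronic reaction energy to obtain the one in free energy; margin 1.5 kcal/mol (how far that range reaches from its median); what the margin covers is the correction's spread, not the error of a reaction energy.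

For this step the coarser estimate is -92.7 kcal/mol, the computed value -91.6 kcal/mol: 1.1 kcal/mol away, inside the coarser rule's margin of 2.0 kcal/mol. By the class's median, -110.8 kcal/mol plus 20.0 kcal/mol, the estimate for this step is -90.8 kcal/mol: a gap of 0.8 kcal/mol to the computed -91.6 kcal/mol, inside the class's margin of 1.5 kcal/mol; here the class's rule comes nearer.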